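Exam question: in the step `N[C:3](=O)/[C:8]([OH:5])=[CH:4]/N>>[H]/[O+:5]=[C-:8]/[CH:4](N)[C:3](N)=O`, which bonds change, how high is the barrier, and what margin goes with a further step of its class?

C3-C4 has to be made and C3-C8 has to be broken.

A carbon-carbon bond forms, a carbon-carbon bond breaks, a carbon-oxygen single bond becomes a double bond and a carbon-carbon double bond becomes a single bond: this pattern the step shares with the other members of its class, steps that start from one molecule, all from a public data set, all recomputed at one level. The class takes in which changing bonds share an atom and leaves out all else in a structure; in size the members go up to 10 non-hydrogen atoms.

The reactant is an open chain of three carbons, C3, C8 and C4, with the double bond between C8 and C4. C4 bears an amino group and one hydrogen. C8 bears the hydroxyl oxygen O5. C3 is an amide carbon, with a carbonyl oxygen and an amino group on it, and it is the atom that changes partners, passing from C8 to C4. In the same step C8-O5 rises to a double bond and C8-C4 drops to a single bond. At the saddle point C3, C4 and C8 form a three-membered ring, and O5 lies outside it. New in the product is C3-C4: C4 now bears C3, C8, the amino group and one hydrogen, while C8 bears O5 and C4 alone. O5, with its hydrogen, carries a formal positive charge and C8 a formal negative charge.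

The two barriers are taken from the minimum at the reactant end of the path; one level serves throughout, B3LYP-D3(BJ)/def2-SVP in the gas phase, for geometries and harmonic frequencies too; in this class one molecule passes through the saddle point. The zero-point energy is the vibrational energy left at absolute zero; the saddle point's share less the starting point's is added to the electronic barrier. In electronic energy the barrier is 65.9 kcal/mol, with zero-point energy 64.9 kcal/mol: this step's correction comes to -1.0 kcal/mol. Four in five of 65 counted steps of the class show a correction from -2.5 kcal/mol to -1.4 kcal/mol, median -1.9 kcal/mol; this step's correction lies over that range. An estimate for a further step of the class: its electronic barrier with 1.9 kcal/mol taken off, give or take 0.6 kcal/mol; at least four counted steps in five bear that out. For this step the median correction gives 64.0 kcal/mol, the computed barrier 64.9 kcal/mol: a gap of 0.9 kcal/mol, outside the margin.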